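I read the drawing first. The step is `CS(=O)(=O)[C:4]([CH:9]=[CH2:7])=[CH2:8].C[C:3](C)=[CH:6][N+](=O)[O-]>>CS(=O)(=O)[C:4]1=[CH:9][CH2:7][C:3](C)(C)[C@@H:6]([N+](=O)[O-])[CH2:8]1`. C4 carries the methylsulfonyl group. C8 is a methylene end bonded to C4. C7 is the other methylene end, bonded to C9, and C9 bears one hydrogen. In the other molecule, C3 carries two methyl groups, and C6 carries the nitro group and one hydrogen.

Now I commit to what changes. Two bonds form: C7-C3 and C8-C6. That closes a six-membered ring, and C4 and C9 are members of it. C9-C4 rises to a double bond. C7-C9 drops to a single bond, as do C4-C8 and C3-C6. The step drawn here, read from left to right, is a Diels-Alder reaction. The transition state is exo, with the nitro group as reference.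

Now the height. How high is this saddle point? Which kind of energy do I quote? From which zero do I count? I fix the convention before any number. What follows is electronic energy at ωB97M-V/def2-TZVP on geometries from B3LYP-D3(BJ)/def2-SVP in the gas phase, with each barrier counted from the separated molecules, wherever nothing else is named. My opening figure is a 16.5 kcal/mol barrier at ωB97M-V/def2-TZVP//B3LYP-D3(BJ)/def2-SVP in the gas phase, in electronic energy, above the separated molecules. That is my reference.

I go through the kinds of energy one at a time. Zero-point energy comes next, and I write down an 18.4 kcal/mol barrier at ωB97M-V/def2-TZVP//B3LYP-D3(BJ)/def2-SVP in the gas phase, in electronic energy with zero-point energy, above the separated molecules. For enthalpy I note a 17.6 kcal/mol barrier at ωB97M-V/def2-TZVP//B3LYP-D3(BJ)/def2-SVP in the gas phase, in enthalpy, above the separated molecules. Free energy is the next kind, and the calculation has a 32.2 kcal/mol barrier at ωB97M-V/def2-TZVP//B3LYP-D3(BJ)/def2-SVP in the gas phase, in free energy (harmonic, 1 atm), above the separated molecules. I treat the low modes differently and get a 33.0 kcal/mol barrier at ωB97M-V/def2-TZVP//B3LYP-D3(BJ)/def2-SVP in the gas phase, in free energy (low modes after Grimme, 1 atm), above the separated molecules.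

One choice is still open: the standard state. A standard state fixes the concentration or pressure to which a free energy is referred, and for dissolved molecules it is a fixed concentration of each species. With harmonic modes I now have a 30.3 kcal/mol barrier at ωB97M-V/def2-TZVP//B3LYP-D3(BJ)/def2-SVP in the gas phase, in free energy (harmonic, 1 M), above the separated molecules. With the low modes after Grimme I have a 31.1 kcal/mol barrier at ωB97M-V/def2-TZVP//B3LYP-D3(BJ)/def2-SVP in the gas phase, in free energy (low modes after Grimme, 1 M), above the separated molecules.

Now the zero. So far I have counted from the separated molecules. The two partners can also start from the complex that they form. From that complex I write down a 25.5 kcal/mol barrier at ωB97M-V/def2-TZVP//B3LYP-D3(BJ)/def2-SVP in the gas phase, in electronic energy, above the complex of the two partners. The free-energy figure from the same complex is a 28.4 kcal/mol barrier at ωB97M-V/def2-TZVP//B3LYP-D3(BJ)/def2-SVP in the gas phase, in free energy (low modes after Grimme, 1 M), above the complex of the two partners. How far apart do the two zeros lie on the geometry method? Counted from the complex of the two partners the barrier in electronic energy at B3LYP-D3(BJ)/def2-SVP in the gas phase is 13.5 kcal/mol higher than counted from the separated molecules. One caution: in a basis of this size each partner borrows the other's basis functions once the two are close, which lowers the complex and the transition state by a few kcal/mol against the separated molecules (basis-set superposition).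

Where does the step lead? The step has a -36.0 kcal/mol reaction energy at B3LYP-D3(BJ)/def2-SVP in the gas phase, in electronic energy, between the minima at the two ends of the path. I also note a -43.1 kcal/mol reaction energy at ωB97M-V/def2-TZVP//B3LYP-D3(BJ)/def2-SVP in the gas phase, in electronic energy, between the minima at the two ends of the path.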